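In `c1ccc(O[C:6]2=[CH:1]CCC[C@H:8]2[N:5]=[N+:4]=[N-:7])cc1>>c1ccc(O[C:6]2=[CH:8]CCC[C@@H:1]2[N:7]=[N+:4]=[N-:5])cc1`, the bond N7-C1 has to form and the bond N5-C8 has to break. Alongside them, C6-C1 drops to a single bond and C8-C6 rises to a double bond. The ring as drawn has six members, all of them carbon. The phenoxy group stands on C6, one end of the ring double bond, and C1, the other end, bears a hydrogen. The azide group stands on C8 through N5, with N4 as its middle nitrogen and N7 as its terminal nitrogen. The three nitrogens and the three carbons C8, C6 and C1 are the atoms that take part. As drawn, from left to right, this step is a [3,3]-sigmatropic shift of an allylic azide (Winstein rearrangement). The two sides of this step are mirror images of one molecule, which a drawing without stereo marks does not show: the step is degenerate. Charges are IAO charges and bond orders are Wiberg bond orders in the IAO basis, at B3LYP-D3(BJ)/def2-SVP.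

How long are the two reacting bonds at the saddle point? Which of them has come further there, and where does that point lie between reactant and product? The breaking bond starts out as N5-C8 at 1.47 Å at the reactant end of the path, and the forming bond ends up as N7-C1 at 1.48 Å at the product end of the path. Between these two structures stands a saddle point with a single imaginary frequency of 270i cm-1, and its geometry has 2.22 Å for N7-C1 and 2.15 Å for N5-C8 at the transition state. In terms of bonding, this structure carries N7-C1 with a bond order of 0.30 and N5-C8 with a bond order of 0.34. N7-C1 has covered 31% of the way to its product bond order, and N5-C8 has covered 65% of the way to its product bond order. Along the path N7-C1 lags behind N5-C8. On average the two forming and breaking bonds stand at 48% of their change in bond order at the transition state; the transition state is central. As for the course of the reaction, the path has a single stage. Inside the azide chain, the calculation finds N7-N4 with a bond order of 1.93 at the transition state and N4-N5 with a bond order of 1.87.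

What happens to the charge at the two ends of the forming bond? On the nitrogen side the optimised structures have a charge of -0.19 e on N7 at the reactant end of the path and a charge of -0.31 e on N7 at the transition state. On the carbon side they have a charge of -0.18 e on C1 at the reactant end of the path and a charge of -0.06 e on C1 at the transition state.

How high is the climb, and where does the step end? The level is ωB97M-V/def2-TZVP//B3LYP-D3(BJ)/def2-SVP in the gas phase and the energies are given in electronic energy, unless something else is named; a barrier is counted from the minimum at the reactant end of the path. The calculation gives a barrier of 29.1 kcal/mol in electronic energy above the minimum at the reactant end of the path at ωB97M-V/def2-TZVP//B3LYP-D3(BJ)/def2-SVP in the gas phase. The step closes with a reaction energy of -0.4 kcal/mol in electronic energy between the minima at the two ends of the path at ωB97M-V/def2-TZVP//B3LYP-D3(BJ)/def2-SVP in the gas phase.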